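I start with the ring. At the saddle point the reacting atoms form a ring of five atoms. I trace it on the labelled reactant `C=[C:3]=[C:2](C)O[CH2:6][CH2:4]N`. C3 is the central carbon of the allene. C2 sits next to it and carries a methyl group and the ether oxygen. The oxygen leads on to C6, and C6 is bonded to C4, the methylene that bears the amino group. C3, C2, oxygen, C6, C4: five atoms, counted.

Now the changes. C4-C3 forms. C6-C4 breaks. So the aminomethyl carbon leaves C6 and lands on C3. In the same step C2-C3 drops to a single bond. I write the product: `C=[C:3](/[C:2](C)=[O+]\[CH2-:6])[CH2:4]N`. C6 stays on the oxygen as a terminal methylene drawn with a negative formal charge, and the oxygen is drawn positive, doubly bonded to C2. The outer double bond of the allene stays in place on C3.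

One carbon-carbon bond is given up, one is made, and formal charges appear that the reactant does not have. How high is the barrier? And how much does that number move when the level changes while the structures stay as they are?

I fix the convention: energies are given in electronic energy at B3LYP-D3(BJ)/def2-SVP in the gas phase, unless something else is named, and a barrier is counted from the minimum at the reactant end of the path.

For the geometry's own level the calculation gives a barrier of 70.0 kcal/mol in electronic energy above the minimum at the reactant end of the path at B3LYP-D3(BJ)/def2-SVP in the gas phase. The same level gives a reaction energy in electronic energy between the minima at the two ends of the path at B3LYP-D3(BJ)/def2-SVP in the gas phase that comes to 30.4 kcal/mol.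

Next I take the level of the same name minus the dispersion term. There the calculation gives a barrier of 72.3 kcal/mol in electronic energy above the minimum at the reactant end of the path at B3LYP/def2-SVP//B3LYP-D3(BJ)/def2-SVP in the gas phase. As for the shift, set against B3LYP-D3(BJ)/def2-SVP, B3LYP/def2-SVP//B3LYP-D3(BJ)/def2-SVP raises the barrier, counted from the minimum at the reactant end of the path, by 2.3 kcal/mol, both in electronic energy in the gas phase. For the two ends of the path the calculation gives a reaction energy in electronic energy between the minima at the two ends of the path at B3LYP/def2-SVP//B3LYP-D3(BJ)/def2-SVP in the gas phase that comes to 32.5 kcal/mol.

Then the third level. Here the calculation gives a barrier of 77.4 kcal/mol in electronic energy above the minimum at the reactant end of the path at ωB97M-V/def2-TZVP//B3LYP-D3(BJ)/def2-SVP in the gas phase. It also gives a reaction energy in electronic energy between the minima at the two ends of the path at ωB97M-V/def2-TZVP//B3LYP-D3(BJ)/def2-SVP in the gas phase that comes to 41.7 kcal/mol. As for the shift in the barrier, set against B3LYP-D3(BJ)/def2-SVP, ωB97M-V/def2-TZVP//B3LYP-D3(BJ)/def2-SVP raises the barrier, counted from the minimum at the reactant end of the path, by 7.3 kcal/mol, both in electronic energy in the gas phase.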